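`C[c:8]1[n:4][n:2][cH:5][n:9][n:1]1.[CH2:3]=[CH2:11]>>C[C@@:8]12[N:4]=[N:2][C@@H:5]([N:9]=[N:1]1)[CH2:11][CH2:3]2`

`C[c:8]1[n:4][n:2][cH:5][n:9][n:1]1.C1CC1[CH:3]=[CH2:11]>>C[C@@:8]12[N:4]=[N:2][C@@H:5]([N:9]=[N:1]1)[CH2:11][C@H:3]2C1CC1`

The two reactions drawn here belong to one class: read from left to right, each is a Diels-Alder reaction of an azine with an alkene or allene.

The single change between the two structures lies on C3: where the hydrogen member carries a hydrogen atom, the cyclopropyl member carries a cyclopropyl group, bonded through one ring carbon. C3 is an alkene carbon that gains a bond in the reaction, and the changed group sits directly on this reacting atom. The azine is the same in both members: a tetrazine, whose six-membered ring holds the four nitrogen atoms N1, N4, N2 and N9 and the two carbon atoms C8 and C5. C8 bears a methyl group and C5 a hydrogen atom. The alkene is ethene in the hydrogen member and vinylcyclopropane in the cyclopropyl member, with C3 and C11 as its double-bonded carbons; C11 is a methylene end in both. Two bonds form, C8-C3 and C5-C11. No bond breaks outright. C3-C11 drops to a single bond. In the azine ring, C8-N1, C8-N4, N9-C5 and N2-C5 drop to single bonds, while N1-N9 and N4-N2 rise to double bonds. Each product is a bicycle in which the bridgeheads C8 and C5 are linked by three two-atom bridges: N4-N2, N1-N9 and C3-C11. C3 is a methylene carbon in the product of the hydrogen member and a stereocentre bearing the cyclopropyl group in the product of the cyclopropyl member.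

For either member a barrier is the height above the separated molecules; no structure is optimised anew for either level: the geometries are those of B3LYP-D3(BJ)/def2-SVP; no lower barrier is named where the two lie within 1.0 kcal/mol; electronic energy and the gas phase apply to every barrier here.

At M06-2X/def2-TZVP one finds a barrier of 11.2 kcal/mol for the hydrogen member and of 13.5 kcal/mol for the cyclopropyl member; between the two lies a gap of 2.3 kcal/mol, the hydrogen member being the lower.

The hydrogen member comes to a barrier of 12.3 kcal/mol at ωB97M-V/def2-TZVP, the cyclopropyl member to one of 14.2 kcal/mol; the hydrogen member's is the lower by 1.9 kcal/mol.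

From M06-2X/def2-TZVP to ωB97M-V/def2-TZVP the hydrogen member's barrier moves by +1.1 kcal/mol and the cyclopropyl member's by +0.7 kcal/mol: the gap (the cyclopropyl member's barrier less the hydrogen member's) goes from +2.3 kcal/mol to +1.9 kcal/mol and so moves by 0.4 kcal/mol.

With 319 pairs of 277 reactions of this class counted, the sizes of the moves have these medians: 0.4 kcal/mol for a barrier, 0.2 kcal/mol for a gap; for eight of ten gaps the move is 0.5 kcal/mol or less; of the 208 pairs whose gap is called at M06-2X/def2-TZVP, the order at ωB97M-V/def2-TZVP is the same in 192, the reverse in none and too close to call in 16; the class's count takes in this pair too.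

For a further pair of this class, carry the gap over from M06-2X/def2-TZVP to ωB97M-V/def2-TZVP unchanged and allow 0.5 kcal/mol, which covers eight cases of ten; against a gap's 0.2 kcal/mol, a barrier's own median move is 0.4 kcal/mol: twice as much or more; these numbers are on the change of level alone, not on how true either level is.

Here the gap moves by 0.4 kcal/mol, which is within the allowance of 0.5 kcal/mol; and the order stands: the lower barrier is the hydrogen member's at M06-2X/def2-TZVP and at ωB97M-V/def2-TZVP.

How often such an estimate holds was counted on some computed cases of the class; for further cases it may hold less often.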